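I start with the drawing. `Fc1ccc([C:8]#[N+:7][O-:1])cc1.OC[C:3]#[CH:9]>>OC[c:3]1[c:8](-c2ccc(F)cc2)[n:7][o:1][cH:9]1` I read the left partner. C8 carries a benzene ring, and that ring carries a fluorine atom in the para position. C8 is joined by a triple bond to N7. N7 carries a formal plus charge. O1 sits on N7 and carries a formal minus charge. That gives a chain of three atoms, C8, N7 and O1, with a carbon at one end and an oxygen at the other.

Now the right partner. C3 and C9 are joined by a triple bond. C3 carries a hydroxymethyl group. C9 carries one hydrogen and no other group.

Next, the bonds. I count two that form: C8-C3 and O1-C9. Each end of the chain gets bonded to one alkyne carbon, so a ring closes. I check that on the right side of the arrow. The ring holds five atoms: C3, C8, N7, O1 and C9. The hydroxymethyl group is still on C3. The fluorinated benzene ring is still on C8. Those two groups now sit on neighbouring ring atoms. C9 keeps its hydrogen and stands next to O1. The hydroxyl oxygen takes no part in any new bond. The formal charges on N7 and O1 are gone as drawn.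

That settles the drawn structures, and I name the step. As drawn, from left to right, this step is a 1,3-dipolar cycloaddition of a nitrile oxide to an alkyne.

Now I fix the terms for what comes. The level is B3LYP-D3(BJ)/def2-SVP in the gas phase, the energies are given in electronic energy and a barrier is counted from the complex of the two partners, unless something else is named. By bond order is meant the Wiberg bond order in the IAO basis, by charge the IAO charge.

Where does the transition state lie? 27% of the stretch of the path in which the bonds change lies before the transition state. How far have the two forming bonds come at that place? Early or late is judged here by the bond orders: on average the two forming bonds have come 20% of their way at the transition state (early under 40%, late over 60%), which makes it early; the place on the way, in per cent of the stretch, is a second measure. I read C8-C3 and O1-C9 there. Once 27% of the stretch of the path in which the bonds change lies behind, the electronic energy at B3LYP-D3(BJ)/def2-SVP in the gas phase has come to 16.2 kcal/mol above the complex of the two partners; C8-C3 measures 2.24 Å (bond order 0.25), O1-C9 measures 2.26 Å (0.23).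

How high is the barrier? The calculation finds a 16.2 kcal/mol barrier at B3LYP-D3(BJ)/def2-SVP in the gas phase, in electronic energy, above the complex of the two partners. Beside it stands an 18.7 kcal/mol barrier at ωB97M-V/def2-TZVP//B3LYP-D3(BJ)/def2-SVP in the gas phase, in electronic energy, above the complex of the two partners. The path has a single stage.

Then I take C8-C3 and O1-C9 once more, at a point near the close of the stretch. Once 97% of the stretch of the path in which the bonds change lies behind, the electronic energy at B3LYP-D3(BJ)/def2-SVP in the gas phase has come to 57.0 kcal/mol below the complex of the two partners; C8-C3 measures 1.50 Å (bond order 1.14), O1-C9 measures 1.46 Å (1.06). The point at 97% of that stretch is not the path's end: its energy stands 18.0 kcal/mol above the minimum at the product end of the path. The computed step comes with a reaction energy of -75.0 kcal/mol at B3LYP-D3(BJ)/def2-SVP in the gas phase, in electronic energy, between the minima at the two ends of the path.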